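Both reactions have one skeleton and one event in common, and nothing can be compared until that shared part is clear. Drawn for the 4-pyridyl member, it is `C[C:3]([CH3:1])=[C:8](C)[CH-:2][N+:9]#[C:6]c1ccncc1>>C[C:3](=[CH2:1])/[C:8](C)=[CH:2]\[N:9]=[CH:6]\c1ccncc1`. The cyano member starts from `C[C:3]([CH3:1])=[C:8](C)[CH-:2][N+:9]#[C:6]C#N` and carries the same atom labels. In each reaction H1 leaves the methyl carbon C1 and ends on C6: H1-C1 breaks and H1-C6 forms. As drawn, C1-C3 rises to a double bond, C3-C8 drops to a single bond, C8-C2 rises to a double bond and C6-N9 drops from a triple to a double bond. The formal charges on C2 and N9 are gone in the product.

One thing differs: the group on C6, a 4-pyridyl ring in one reaction and a cyano group in the other. That group is bonded directly to C6, an atom that gains a bond in this step. What has to be known now? Does the barrier differ, and by how much? Does the difference appear at the transition state, in the new bond on C6 or in the old one on C1? Where does each reaction end?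

The height of the barrier comes ahead of all the rest. Energies are given in electronic energy at ωB97M-V/def2-TZVP//B3LYP-D3(BJ)/def2-SVP in the gas phase and a barrier is counted from the reactant at its lowest located minimum, unless something else is named. For this pair, going from the cyano member to the 4-pyridyl member lowers the barrier in electronic energy above the reactant at its lowest located minimum at ωB97M-V/def2-TZVP//B3LYP-D3(BJ)/def2-SVP in the gas phase by 2.4 kcal/mol, from 16.6 kcal/mol to 14.2 kcal/mol.

Where in the structures does that gap appear? By bond order is meant the Wiberg bond order in the IAO basis, by charge the IAO charge, at B3LYP-D3(BJ)/def2-SVP. The group stands on C6. The bond to ask about next is H1-C6. The optimised structures have H1-C6 measuring 1.44 Å at the transition state of the cyano member and H1-C6 measuring 1.47 Å at the transition state of the 4-pyridyl member. And H1-C1, the bond that breaks, with the charges on its two atoms? The two members are about the same in the H1-C1 distance, the charge on H1 and the charge on C1, all at the transition state.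

Within each member, which of the two bonds has come further? At the transition state of the cyano member, H1-C1 and H1-C6 are about equally far along, and at the transition state of the 4-pyridyl member, H1-C1 and H1-C6 are about equally far along. Where does each saddle point lie along its path? The transition state of the cyano member is central, while the transition state of the 4-pyridyl member is early.

C6 carries the group, and its charge is still open. The charge on C6 at the transition state of the cyano member, -0.03 e, is more negative than that at the transition state of the 4-pyridyl member, 0.01 e.

Where does each reaction end? The drawn products are `C=C(C)/C(C)=C\N=C\c1ccncc1` for the 4-pyridyl member and `C=C(C)/C(C)=C\N=C\C#N` for the cyano member. For the end of the step, the reaction energy in electronic energy between the reactant and the product, each at its lowest located minimum at ωB97M-V/def2-TZVP//B3LYP-D3(BJ)/def2-SVP in the gas phase for the 4-pyridyl member, -28.9 kcal/mol, is lower than that for the cyano member, -24.3 kcal/mol.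

One check remains, on the level used for the geometries. The barrier in electronic energy above the reactant at its lowest located minimum at B3LYP-D3(BJ)/def2-SVP in the gas phase for the cyano member, 13.9 kcal/mol, is higher than that for the 4-pyridyl member, 11.7 kcal/mol.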